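Let us write the step on the board and read off its bonds: `CC(C)C[C@@H:8]1[CH:3]=[C:6](C(F)(F)F)[O:9]1>>CC(C)C/[CH:8]=[CH:3]/[C:6](C(F)(F)F)=[O:9]`. O9-C8 has to break, and the labels show no new link between atoms that start apart. In the same step O9-C6 rises to a double bond, C3-C8 rises to a double bond, and C6-C3 drops to a single bond. The reactant, `CC(C)C[C@@H:8]1[CH:3]=[C:6](C(F)(F)F)[O:9]1`, is a four-membered ring of one oxygen and three carbons. C6 carries the trifluoromethyl group, and C8 carries the isobutyl group. The open chain `CC(C)C/[CH:8]=[CH:3]/[C:6](=[O:9])C(F)(F)F` has a ketone at C6 and a double bond between C3 and C8, drawn trans.

As drawn, from left to right, this step is a four-electron ring opening of a 2H-oxete.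

What do we want from the calculation? How high does the saddle point between ring and chain stand? Which of the numbers we could quote for it do we mean by the barrier? And where does the step end, counted from the ring?

One saddle point can carry several numbers called the barrier, all of them correct, so we say which one we mean before we quote it. Our convention for the board: unless the sentence names something else, read every energy as electronic energy at ωB97M-V/def2-TZVP on geometries from B3LYP-D3(BJ)/def2-SVP in the gas phase and every barrier as measured from the reactant at its lowest located minimum. Our step then has a 24.1 kcal/mol barrier at ωB97M-V/def2-TZVP//B3LYP-D3(BJ)/def2-SVP in the gas phase, in electronic energy, above the reactant at its lowest located minimum.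

That gives us one number for the saddle point. What do other levels give when the structures stay where they are? One set of structures, the saddle point and the minima on both sides as optimised at B3LYP-D3(BJ)/def2-SVP, gives a barrier in electronic energy above the reactant at its lowest located minimum in the gas phase of 21.3 kcal/mol at B3LYP-D3(BJ)/def2-SVP, 23.4 kcal/mol at PBE0-D3(BJ)/def2-TZVP, 23.7 kcal/mol at ωB97X-D/6-311+G(d,p) and 24.1 kcal/mol at ωB97M-V/def2-TZVP. Now we take two of those values one at a time. With B3LYP-D3(BJ)/def2-SVP as the reference, PBE0-D3(BJ)/def2-TZVP//B3LYP-D3(BJ)/def2-SVP gives a barrier, counted from the reactant at its lowest located minimum, that is 2.1 kcal/mol higher, in electronic energy in the gas phase. The next comparison has the same form: with B3LYP-D3(BJ)/def2-SVP as the reference, ωB97X-D/6-311+G(d,p)//B3LYP-D3(BJ)/def2-SVP gives a barrier, counted from the reactant at its lowest located minimum, that is 2.4 kcal/mol higher, in electronic energy in the gas phase.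

What does a surrounding continuum do to the climb? In one case, the barrier, counted from the reactant at its lowest located minimum, falls by 1.2 kcal/mol on the way from the gas phase into a conductor-like polarizable continuum model of toluene, at B3LYP-D3(BJ)/def2-SVP, in electronic energy. In a second, the barrier, counted from the reactant at its lowest located minimum, falls by 2.3 kcal/mol on the way from the gas phase into a conductor-like polarizable continuum model of acetonitrile, at B3LYP-D3(BJ)/def2-SVP, in electronic energy. In a third, the barrier, counted from the reactant at its lowest located minimum, falls by 2.2 kcal/mol on the way from the gas phase into the SMD (solvation model based on density) continuum model of acetonitrile, at B3LYP-D3(BJ)/def2-SVP, in electronic energy.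

Now we walk down the far side of the saddle point to the open chain. The step has a -28.1 kcal/mol reaction energy at B3LYP-D3(BJ)/def2-SVP in the gas phase, in electronic energy, between the minima at the two ends of the path. It also has a -24.8 kcal/mol reaction energy at ωB97M-V/def2-TZVP//B3LYP-D3(BJ)/def2-SVP in the gas phase, in electronic energy, between the minima at the two ends of the path.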